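Bonds to make and break in `C[Si](C)(C)C[C:6](=[CH2:2])[CH2:5][S@:8](C)=[O:7]>>C[Si](C)(C)C[C:6]([CH2:2][O:7][S:8]C)=[CH2:5]`: C2-O7 forms, C5-S8 breaks. Reading the two sides: C2 is the methylene end of the alkene, C6 carries the trimethylsilylmethyl group, C5 links C6 to S8, and S8 bears a methyl group and O7. On the product side O7 stands between C2 and S8. So C2-C6 drops to a single bond, C6-C5 rises to a double bond, and S8-O7 drops to a single bond. At the transition state the reacting atoms form a ring of five atoms. The step drawn here, read from left to right, is a [2,3]-sigmatropic rearrangement of an allylic sulfoxide or selenoxide (the Mislow-Evans type).

Open for now: how high is this step, and what exactly do I mean when I write down "the barrier"? One saddle point can carry several correct numbers. Which kind of energy is quoted, and how far does each kind move the value? From which minimum does the count start?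

Baseline first: unless something else is named, an energy here is an electronic energy at ωB97M-V/def2-TZVP on geometries from B3LYP-D3(BJ)/def2-SVP in the gas phase and a barrier is counted from the reactant at its lowest located minimum. The calculation gives the step a barrier of 30.0 kcal/mol in electronic energy above the reactant at its lowest located minimum at ωB97M-V/def2-TZVP//B3LYP-D3(BJ)/def2-SVP in the gas phase.

Zero-point energy is the next thing to switch on, and with it the step shows a barrier of 28.9 kcal/mol in electronic energy with zero-point energy above the reactant at its lowest located minimum at ωB97M-V/def2-TZVP//B3LYP-D3(BJ)/def2-SVP in the gas phase. At B3LYP-D3(BJ)/def2-SVP in the gas phase, electronic energy with zero-point energy in place of electronic energy lowers the barrier, counted from the reactant at its lowest located minimum, by 1.1 kcal/mol.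

Now enthalpy. The enthalpy of activation is the difference in enthalpy between the transition state and the reactant. For this step the calculation has a barrier of 28.7 kcal/mol in enthalpy above the reactant at its lowest located minimum at ωB97M-V/def2-TZVP//B3LYP-D3(BJ)/def2-SVP in the gas phase. At B3LYP-D3(BJ)/def2-SVP in the gas phase, enthalpy in place of electronic energy lowers the barrier, counted from the reactant at its lowest located minimum, by 1.3 kcal/mol.

Free energy comes next, with every mode treated as harmonic: the step carries a barrier of 29.1 kcal/mol in free energy (harmonic, 1 atm) above the reactant at its lowest located minimum at ωB97M-V/def2-TZVP//B3LYP-D3(BJ)/def2-SVP in the gas phase. At B3LYP-D3(BJ)/def2-SVP in the gas phase, free energy (harmonic, 1 atm) in place of electronic energy moves the barrier, counted from the reactant at its lowest located minimum, by 0.9 kcal/mol: the two values count as about the same.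

Then the low modes get their own treatment, and the step has a barrier of 28.9 kcal/mol in free energy (low modes after Grimme, 1 atm) above the reactant at its lowest located minimum at ωB97M-V/def2-TZVP//B3LYP-D3(BJ)/def2-SVP in the gas phase. At B3LYP-D3(BJ)/def2-SVP in the gas phase, free energy (low modes after Grimme, 1 atm) in place of electronic energy lowers the barrier, counted from the reactant at its lowest located minimum, by 1.1 kcal/mol.

Last on this list is the standard state. For the harmonic treatment the entry is a barrier of 29.1 kcal/mol in free energy (harmonic, 1 M) above the reactant at its lowest located minimum at ωB97M-V/def2-TZVP//B3LYP-D3(BJ)/def2-SVP in the gas phase. For the Grimme treatment the entry is a barrier of 28.9 kcal/mol in free energy (low modes after Grimme, 1 M) above the reactant at its lowest located minimum at ωB97M-V/def2-TZVP//B3LYP-D3(BJ)/def2-SVP in the gas phase.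

Now the starting point. Every number up to here counts from the reactant at its lowest located minimum. The path has a start of its own, the minimum at its reactant end. Counted from there, the step has a barrier of 27.6 kcal/mol in electronic energy above the minimum at the reactant end of the path at ωB97M-V/def2-TZVP//B3LYP-D3(BJ)/def2-SVP in the gas phase.

Where does the step lead? The step has a reaction energy that comes to 0.4 kcal/mol in electronic energy between the minima at the two ends of the path at ωB97M-V/def2-TZVP//B3LYP-D3(BJ)/def2-SVP in the gas phase. The geometry method gives a reaction energy that comes to -9.5 kcal/mol in electronic energy between the minima at the two ends of the path at B3LYP-D3(BJ)/def2-SVP in the gas phase.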